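What could the forecaster see, and what was hidden? It had the drawn structures: `N[c:8]1[cH:2][n:9][n:4][nH:3]1`, a five-membered ring of two carbons and three nitrogens, with an amino group on C8 and a hydrogen on N3. It had the two fragments, `[N-:9]=[N+:4]=[NH:3]` and `N[C:8]#[CH:2]`, and it was told which bonds change: C8-N3 breaks and C2-N9 breaks. It also knew the method and the medium. Hidden from it were every energy, every length and every bond order.

How did it get from there to a barrier? The forecaster reasoned that two ring bonds would be cut at once while the new pi bonding of the fragments would be only partly in place. It therefore expected a costly step. The forecaster argued that the amino group should help somewhat by stabilising a polarised saddle point, and that this should bring the cost down relative to the bare ring. Where on the path would the saddle point lie? The forecaster thought that the step would be strongly uphill, so that the cleaving bonds would have to be stretched a good way before the fragments could relax. It thus expected a transition state toward the product side. Which of the two bonds would be the longer? The forecaster reasoned that the lone pair of the amino nitrogen could support positive character on C8, so that the bond from C8 to N3 should loosen more readily and be the longer one. The bond from C2 to N9 was expected to be stretched but still partly bonded.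

What has to be known before any of this can be weighed? The starting geometry, to begin with. In the optimised ring the calculation has C8-N3 at 1.36 Å at the reactant end of the path and C2-N9 at 1.36 Å. Then comes the saddle point itself, where the reacting atoms form a ring of five atoms and the vibrational analysis returns a single imaginary frequency of 431i cm-1.

How long is the bond at the amino-bearing carbon there? The optimised saddle point has C8-N3 at 2.50 Å at the transition state. On this distance, the forecast of 2.30 Å for C8-N3 was 0.20 Å too short. And the other breaking bond? The same structure shows C2-N9 at 1.96 Å. The forecast of 2.02 Å for C2-N9 was 0.06 Å too long, which counts as a hit.

Lengths alone do not say how much bonding is left, and a measure is needed for that: bond orders are Wiberg bond orders in the IAO basis and charges are IAO charges, at B3LYP-D3(BJ)/def2-SVP. By this measure the saddle point keeps a bond order of 0.16 for C8-N3 at the transition state and a bond order of 0.43 for C2-N9. How far along is each bond on its own scale? C8-N3 has covered 87% of the way to its product bond order, and C2-N9 has covered 68% of the way to its product bond order. For the pair, the two breaking bonds have made 78% of their change in bond order on average. As to where the saddle point lies on the path, the blind forecast that the transition state would be late holds: this is a late transition state.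

What remains is the height, and a height means nothing until its convention is fixed: barriers are counted from the minimum at the reactant end of the path; unless something else is named they are given in electronic energy, in the gas phase, at ωB97M-V/def2-TZVP//B3LYP-D3(BJ)/def2-SVP. How do the two ends of the path compare? The fragments come out with a reaction energy of 66.0 kcal/mol in electronic energy between the minima at the two ends of the path at ωB97M-V/def2-TZVP//B3LYP-D3(BJ)/def2-SVP in the gas phase. And the climb to the saddle point? The calculation gives a barrier of 93.2 kcal/mol in electronic energy above the minimum at the reactant end of the path at ωB97M-V/def2-TZVP//B3LYP-D3(BJ)/def2-SVP in the gas phase. Regarding that height, the blind forecast of 48.0 kcal/mol for the barrier in electronic energy above the minimum at the reactant end of the path at ωB97M-V/def2-TZVP//B3LYP-D3(BJ)/def2-SVP in the gas phase was 45.2 kcal/mol too low.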